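`CO[C:8]#[CH:6].CCO[BH:1]OCC`

A methoxy group stands on C8 of the terminal alkyne and one hydrogen on C6, while B1 of the borane carries two ethoxy groups and the hydrogen H1: `CO[C:8]#[CH:6].CCO[BH:1]OCC>>CCO[B:1](OCC)/[CH:6]=[CH:8]/OC`. As drawn, from left to right, this step is a hydroboration of an alkyne by a free monomeric borane, boron and hydrogen adding to one side over four centres. The alkyne `[CH:6]#[C:8]OC` is methoxyethyne, in which a triple bond joins C6 and C8. The borane `CCO[BH:1]OCC` is diethoxyborane, with three-coordinate boron bound to two oxygen atoms and to H1. The bond B1-H1 breaks, and two new bonds form: C6-B1 and C8-H1. Boron ends up on C6, the carbon with no oxygen on it, and H1 ends up on C8, the carbon that bears the methoxy group. Between C6 and C8, the triple bond becomes a double bond. In the product `CCO[B:1](/[CH:6]=[CH:8]/OC)OCC`, C6 bears boron and one hydrogen, C8 bears the methoxy group and the former H1, and the new double bond is drawn with B1 and the methoxy oxygen on opposite sides. Gas phase, electronic energies, barriers from the separated molecules; the geometries come from B3LYP-D3(BJ)/def2-SVP. At M06-2X/def2-TZVP this step's barrier is 28.3 kcal/mol, at ωB97M-V/def2-TZVP 26.3 kcal/mol: a move by -2.0 kcal/mol. In its class, 67 steps computed alike, the same change comes to -0.5 kcal/mol in the median and to between -1.3 kcal/mol and -0.2 kcal/mol in eight of ten: this step lies under the lower end of that span. A small median move, -0.5 kcal/mol: the allowance is what to mind; the barrier at ωB97M-V/def2-TZVP of a next step computed alike is estimated by its barrier at M06-2X/def2-TZVP with the class's median added, give or take 0.8 kcal/mol: it held in eight of ten or more of these steps. On this step itself the barrier at M06-2X/def2-TZVP lies 2.0 kcal/mol from the one at ωB97M-V/def2-TZVP; the median added brings it to 27.8 kcal/mol, 1.5 kcal/mol away: outside the allowance. The 67 steps counted include this step.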